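Which bonds change when these two molecules meet, and how far is the barrier of this reaction corrected?

Start with the groups on and next to the reacting atoms, as drawn in `CS[CH:4]=[C:3]=O.C1CO[CH:6]=[CH:5]C1>>CS[C@@H:4]1[C:3](=O)[C@H:5]2CCCO[C@@H:6]12`.

As drawn, from left to right, this step is a [2+2] cycloaddition of a ketene with an alkene to a cyclobutanone.

Take the left-hand molecule, `CS[CH:4]=[C:3]=O`. Its heavy atoms form a short chain: a methyl group on sulfur, sulfur on C4, C4 doubly bonded to C3, and C3 doubly bonded to oxygen. C4 carries one hydrogen beside the sulfur. C3 carries no hydrogen; its two neighbours are C4 and the oxygen.

Now the partner, `C1CO[CH:6]=[CH:5]C1`. This is a six-membered ring of five carbons and one oxygen, with one double bond, C5-C6. C6 is bonded to the ring oxygen and carries one hydrogen. C5 carries one hydrogen too, and its other neighbour is a methylene group of the ring. Three methylene groups in a row link C5 round to the ring oxygen.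

The labels pair the atoms: C4 with C6, and C3 with C5. C4-C6 forms, joining the sulfur-bearing carbon to the ring carbon next to oxygen. C3-C5 forms in the same step, joining the carbonyl carbon to the ring carbon next to the methylene group. C4-C3 drops to a single bond, and C5-C6 drops to a single bond.

The product, `CS[C@@H:4]1[C:3](=O)[C@H:5]2CCCO[C@@H:6]12`, holds a new four-membered ring of C3, C4, C6 and C5, fused along C5-C6 to the six-membered ring of the partner. C3 is now a ring ketone carbon, C4 still bears sulfur and its hydrogen, C5 and C6 each bear their hydrogen, and C6 keeps the ring oxygen.

B3LYP-D3(BJ)/def2-SVP, gas phase, for energies, geometries and harmonic frequencies alike; in this class two molecules meet at the saddle point, and both barriers count from the separated molecules. Added here is the change in zero-point energy, the energy that a molecule's vibrations keep even at absolute zero. A correction of +1.5 kcal/mol leads from 11.6 kcal/mol in electronic energy to 13.1 kcal/mol with zero-point energy. Four in five of 86 counted reactions of the class show a correction from +0.9 kcal/mol to +1.9 kcal/mol, median +1.4 kcal/mol. Among these reactions a correction of +1.4 kcal/mol brought the electronic barrier to the one with zero-point energy, within a margin of 0.5 kcal/mol, in at least four cases in five. For this reaction the sum is 13.0 kcal/mol, the computed barrier 13.1 kcal/mol: a gap of 0.1 kcal/mol, inside the margin.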